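The bonds to be made and broken can be read off the labels of `CC(=O)O[C@H:9]1[C:8](=O)[C:4](C)=[C:5]1C>>CC(=O)O/[CH:9]=[C:5](\C)[C:4](C)=[C:8]=O`. C8-C9 breaks. No new bond forms between atoms that were apart. C5-C9 rises to a double bond, C8-C4 rises to a double bond, and C4-C5 drops to a single bond.

What does each carbon carry through the step? C4 and C5 each bear a methyl group on both sides of the arrow. C9 bears one hydrogen and the oxygen of the acetoxy group. On the left it is a stereocentre; on the right it is a doubly bonded carbon with the same two substituents. C8 keeps its oxygen, and on the right it is doubly bonded to that oxygen and to C4. The left side holds a ring of four carbons, and the right side holds no ring.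

As drawn, from left to right, this step is an electrocyclic ring opening of a cyclobutenone to a vinylketene.

Where do the energies of this step come from? The saddle point and the minima on both sides were optimised at B3LYP-D3(BJ)/def2-SVP, in the gas phase. Three other levels enter as single points on those same structures: M06-2X/6-31G(d), M06-2X/def2-TZVP and ωB97M-V/def2-TZVP. Unless something else is named, an energy here is an electronic energy at B3LYP-D3(BJ)/def2-SVP in the gas phase, and a barrier is counted from the reactant at its lowest located minimum.

Three questions stay open. What does each of the other levels do to the barrier of this one saddle point? How high is the barrier at each level? And what is the energy of the right side against the left at each of them?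

The shifts come first, beginning with the two levels that share a functional and differ in basis set. Set against B3LYP-D3(BJ)/def2-SVP, M06-2X/6-31G(d)//B3LYP-D3(BJ)/def2-SVP raises the barrier, counted from the reactant at its lowest located minimum, by 4.4 kcal/mol, both in electronic energy in the gas phase. The second basis set of that pair comes next: set against B3LYP-D3(BJ)/def2-SVP, M06-2X/def2-TZVP//B3LYP-D3(BJ)/def2-SVP raises the barrier, counted from the reactant at its lowest located minimum, by 3.2 kcal/mol, both in electronic energy in the gas phase. One level remains, with another functional on the same basis set as the level just named. Set against B3LYP-D3(BJ)/def2-SVP, ωB97M-V/def2-TZVP//B3LYP-D3(BJ)/def2-SVP raises the barrier, counted from the reactant at its lowest located minimum, by 4.2 kcal/mol, both in electronic energy in the gas phase.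

The second question asks for the barriers themselves, in the same order of levels, with the level of the geometry at the head. Keeping the structures of the saddle point and of the minima on both sides as B3LYP-D3(BJ)/def2-SVP gave them, the barrier in electronic energy above the reactant at its lowest located minimum in the gas phase is 25.1 kcal/mol at B3LYP-D3(BJ)/def2-SVP, 29.5 kcal/mol at M06-2X/6-31G(d), 28.4 kcal/mol at M06-2X/def2-TZVP and 29.3 kcal/mol at ωB97M-V/def2-TZVP.

The third question compares `CC(=O)O/C=C(\C)C(C)=C=O` with `CC(=O)O[C@H]1C(=O)C(C)=C1C`. The level of the geometry has a reaction energy of 1.6 kcal/mol in electronic energy between the separate, relaxed molecules of the two sides at B3LYP-D3(BJ)/def2-SVP in the gas phase. The two levels that share a functional come with a reaction energy of 4.2 kcal/mol in electronic energy between the separate, relaxed molecules of the two sides at M06-2X/6-31G(d)//B3LYP-D3(BJ)/def2-SVP in the gas phase and a reaction energy of 1.6 kcal/mol in electronic energy between the separate, relaxed molecules of the two sides at M06-2X/def2-TZVP//B3LYP-D3(BJ)/def2-SVP in the gas phase. Last comes a reaction energy of 5.1 kcal/mol in electronic energy between the separate, relaxed molecules of the two sides at ωB97M-V/def2-TZVP//B3LYP-D3(BJ)/def2-SVP in the gas phase.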